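`C[C:1]([CH:8]=[CH2:2])=[CH2:3].Clc1ccccc1[CH:9]=[O:7]`

One thing differs between our two reactions: the group on C9 of the aldehyde. On the left of the board we have the 2-chlorophenyl member, with the aldehyde `O=Cc1ccccc1Cl`. On the right we have the difluoromethyl member, with the aldehyde `O=CC(F)F`. The partner in both is the diene `C=CC(=C)C`. Let us draw the two reactions in full, `C[C:1]([CH:8]=[CH2:2])=[CH2:3].Clc1ccccc1[CH:9]=[O:7]>>C[C:1]1=[CH:8][CH2:2][O:7][C@H:9](c2ccccc2Cl)[CH2:3]1` and `C[C:1]([CH:8]=[CH2:2])=[CH2:3].FC(F)[CH:9]=[O:7]>>C[C:1]1=[CH:8][CH2:2][O:7][C@H:9](C(F)F)[CH2:3]1`.

Now we read the drawings. C3 is the methylene end on C1, the carbon that carries the methyl group, and C2 is the methylene end on C8. C3-C9 forms and C2-O7 forms, and a ring of six atoms closes. C9-O7 drops to a single bond, C3-C1 and C8-C2 drop to single bonds, and C1-C8 rises to a double bond. C9 gains a bond in this step, and the group we changed stands directly on it.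

That leaves us with some open questions. How high is the barrier in each member? What happens at each of the two new bonds? Where does each step end?

We need a convention on the board: unless something else is named, an energy here is an electronic energy at ωB97M-V/def2-TZVP on geometries from B3LYP-D3(BJ)/def2-SVP in the gas phase and a barrier is counted from the separated molecules. With that agreed, we turn to the climb itself. In the calculation, going from the 2-chlorophenyl member to the difluoromethyl member lowers the barrier in electronic energy above the separated molecules at ωB97M-V/def2-TZVP//B3LYP-D3(BJ)/def2-SVP in the gas phase by 3.1 kcal/mol, from 21.2 kcal/mol to 18.1 kcal/mol.

Let us look at each transition state in turn. Each has a ring of six reacting atoms, and each is endo. We also fix our terms for what comes next: by bond order is meant the Wiberg bond order in the IAO basis, by charge the IAO charge, at B3LYP-D3(BJ)/def2-SVP.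

The group stands on C9. The bond to ask about next is C3-C9, and then its partner C2-O7. Which of the two has come further in the difluoromethyl member? We write beside the two labels that C3-C9 is further along than C2-O7 at the transition state of the difluoromethyl member.

How evenly do the two bonds change in each member? Here the calculation finds that the synchronicity at the transition state of the difluoromethyl member, 0.76, is smaller than that at the transition state of the 2-chlorophenyl member, 0.93.

And how far have they come on average? For the left of the board, the two forming bonds have made 43% of their change in bond order on average at the transition state of the 2-chlorophenyl member. For the right, the two forming bonds have made 38% of their change in bond order on average at the transition state of the difluoromethyl member.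

Where does each saddle point stand on its path? We note that the transition state of the 2-chlorophenyl member is central, and that the transition state of the difluoromethyl member is early.

What about the charges on the four atoms that enter the new bonds? The two members are about the same in the charge on C3, the charge on C2, the charge on C9 and the charge on O7, all at the transition state.

Where does each step end, once the ring is closed? In the computed energies, the reaction energy in electronic energy between the separate, relaxed molecules of the two sides at ωB97M-V/def2-TZVP//B3LYP-D3(BJ)/def2-SVP in the gas phase for the 2-chlorophenyl member, -27.3 kcal/mol, is higher than that for the difluoromethyl member, -34.6 kcal/mol.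

We return to the barrier on the board, where the barrier in electronic energy above the separated molecules at B3LYP-D3(BJ)/def2-SVP in the gas phase for the 2-chlorophenyl member, 15.8 kcal/mol, is higher than that for the difluoromethyl member, 11.8 kcal/mol.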